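What happens in this step, bond by bond, and what does it come to between its two sides?

Start from the drawing: `CC(=O)[C:6]#[N+:7][O-:8].c1cc([CH:4]=[CH2:1])co1>>CC(=O)[C:6]1=[N:7][O:8][C@@H:4](c2ccoc2)[CH2:1]1`. The step drawn here, read from left to right, is a 1,3-dipolar cycloaddition of a nitrile oxide to an alkene.

The left side holds two molecules. In the nitrile oxide, C6 carries an acetyl group, and the chain runs from C6 through N7 to O8, with a formal positive charge on N7 and a formal negative charge on O8. In the alkene, C4 carries a furan ring, joined through a ring carbon one atom removed from the ring oxygen, and C1 is a methylene end. The right side holds one molecule. Two bonds form: C6-C1 joins the methylene end to the carbon that carries the acetyl group, and O8-C4 joins the oxygen to the carbon that carries the furan ring. No bond breaks outright. C1-C4, drawn double on the left, drops to a single bond. C6-N7 is drawn triple on the left and double on the right. The formal charges on N7 and O8 are gone from the drawing of the product. The new ring has five atoms: C6, N7, O8, C4 and C1. C4 is a stereocentre in the product, and the drawing gives it one configuration.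

A reaction energy here is the product side's energy less the reactant side's, taken between the separate, relaxed molecules of the two sides; the class is one in which two molecules become one; the geometries, the harmonic frequencies and the energies all come from one level, B3LYP-D3(BJ)/def2-SVP in the gas phase. This step has an electronic reaction energy of -44.7 kcal/mol; with zero-point energy it stands at -40.8 kcal/mol: a correction of +3.9 kcal/mol. Joining two molecules into one turns part of their free motion into vibrations; each vibration holds zero-point energy even at absolute zero, and the product side carries more of that energy. Leaving the class aside and counting all 22,029 computed steps in which two molecules become one, none larger than 28 non-hydrogen atoms, +4.5 kcal/mol is the median correction, and from +3.4 kcal/mol to +5.6 kcal/mol lie four in five; without a class to go by, the estimate is the electronic reaction energy plus 4.5 kcal/mol, give or take 1.1 kcal/mol. That count is mostly of cycloadditions, though, and a whole class of any kind can lie outside its margin. In this class by itself 1,539 steps are counted: a median correction of +3.8 kcal/mol, with four in five from +3.0 kcal/mol to +4.6 kcal/mol; this step lies inside that range. On a further step of the class the estimate of the reaction energy with zero-point energy is its electronic reaction energy plus 3.8 kcal/mol, give or take 0.8 kcal/mol, that range's farthest reach from its median; it is the correction's spread that the margin measures: how accurate the reaction energy is at this level is another matter. The coarser rule, worked on this step, gives -40.2 kcal/mol where the calculation has -40.8 kcal/mol: 0.6 kcal/mol apart, inside the coarser rule's margin of 1.1 kcal/mol. Worked with the class's median, -44.7 kcal/mol plus 3.8 kcal/mol comes to -40.9 kcal/mol, 0.1 kcal/mol from the computed -40.8 kcal/mol, inside the class's margin of 0.8 kcal/mol; the nearer estimate is the class's. B3LYP-D3(BJ)/def2-SVP puts this step's electronic reaction energy too high: on the same geometries ωB97M-V/def2-TZVP gives -52.8 kcal/mol.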